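The forecaster's first thought on seeing the structures went to the charged nitrogen-oxygen unit of the reactant in this step: `O=C1C[N@+:9]([CH2:1][CH:3]=[CH2:8])([O-:5])C[C@@H](C(=O)NCCn2nc(-c3ccccc3)ccc2=O)N1>>c1ccc(cc1)-c1ccc(n(CCNC(=O)[C@H]2NC(C[N:9](C2)[O:5][CH2:8][CH:3]=[CH2:1])=O)n1)=O`.

This is a [2,3]-sigmatropic shift of an N-allyl amine oxide.

Which bonds change? As drawn, C8-O5 forms and C1-N9 breaks. C8-C3 drops to a single bond, and C3-C1 turns into a double bond.

How high should the barrier be? The forecaster reasoned that the ring carbonyl would withdraw electrons from N9 and weaken C1-N9, which should lower the barrier a little. It judged that an unsubstituted allyl group would bring no penalty at C8. It argued that the oxide oxygen would lack stabilisation in the gas phase and that this would favour the less polar transition state. The amide hydrogen on the flexible side chain should bond to the oxide oxygen in the reactant, and that should work against the gain. The forecaster concluded that these effects would partly offset one another.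

What should the transition state look like? The forecaster expected the loss of charge separation to make the step exothermic and the transition state fairly early. It reasoned that C1-N9 would be stretched and that C8-O5 would be long, with bond breaking slightly ahead of bond making.

How high is the barrier in the calculation? The origin of energies and coordinates is OrbMol v2 (a neural network potential). Gas-phase electronic energy is meant, measured from the path's first minimum. For this step the computation finds a barrier of 22.4 kcal/mol. The blind guess of 20.0 kcal/mol for the barrier came out 2.4 kcal/mol too low. The step as a whole comes with a reaction energy of -12.0 kcal/mol, between the two end minima. The path started from a single starting conformer.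

What bonding do the reacting atoms show at the saddle point? GFN2-xTB gave the bond orders, of Wiberg's kind. Within the allyl unit the calculation finds a bond order of 1.48 for C3-C1 in the transition state beside a bond order of 1.41 for C8-C3. The bonds to O5 and N9 come with a bond order of 0.46 for C8-O5 and a bond order of 0.36 for C1-N9. The orders of these bonds put the transition state later than the fairly early one that the forecaster expected.

How long are those two bonds? The optimised structures have C1-N9 of length 1.51 Å at the path's start and C1-N9 measuring 1.97 Å in the transition state. The guess of 2.00 Å for C1-N9 was 0.03 Å too long. The same geometries give C8-O5 measuring 1.43 Å at the product end and C8-O5 measuring 1.91 Å at the saddle point. The guess of 2.10 Å for C8-O5 lay 0.19 Å too long. The potential approximates ωB97M-V/def2-TZVPD. To agree with DFT on similar steps, the energy of the saddle point was lowered by three tenths of a kcal/mol.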